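`C[C:8]([CH3:1])=[CH:3][N-:9][N+:4]#[C:5]C1CCC1`

Two methyl groups sit on C8 of the reactant, and C1 is the carbon of one of them. C8 is joined by a double bond to C3, a carbon with one hydrogen, and C3 carries N9, which bears the formal negative charge. N9 is bonded to N4, the atom with the formal positive charge, and N4 is joined by a triple bond to C5. C5 carries a four-membered carbon ring and, as drawn, no hydrogen. The reaction as drawn is `C[C:8]([CH3:1])=[CH:3][N-:9][N+:4]#[C:5]C1CCC1>>C[C:8](=[CH2:1])/[CH:3]=[N:9]\[N:4]=[CH:5]\C1CCC1`.

The step drawn here, read from left to right, is a [1,6] shift of hydrogen from a methyl group, cis to the dipole on the far carbon of the vinyl group, to the nitrile carbon of an N-vinyl nitrile imine, giving an azine. This shift is one of two rival steps of this nitrile imine, and this calculation does not show it to beat the other, ring closure to a 4H-pyrazole.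

Which bonds change? H1 leaves C1 and lands on C5, so H1-C5 forms and H1-C1 breaks. Along the chain between these two carbons, C1-C8 rises to a double bond, C8-C3 drops to a single bond, C3-N9 rises to a double bond and N4-C5 drops from a triple to a double bond. The four-membered ring on C5 stands unchanged on both sides of the drawing.

How high is the saddle point between these two structures, and how much does that number depend on the level? The saddle point and the minima on both sides were optimised at B3LYP-D3(BJ)/def2-SVP in gas phase, and every other level here is a single point on those geometries. Unless the sentence names something else, read every energy as electronic energy at B3LYP-D3(BJ)/def2-SVP in the gas phase and every barrier as measured from the reactant at its lowest located minimum.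

What does a change of basis set alone do to the barrier? From B3LYP-D3(BJ)/def2-SVP to B3LYP-D3(BJ)/def2-TZVP//B3LYP-D3(BJ)/def2-SVP the barrier, counted from the reactant at its lowest located minimum, moves by 0.9 kcal/mol: the two values count as about the same; both barriers are in electronic energy in the gas phase.

The two remaining levels share one basis set, and each has a functional of its own. What do they do to the barrier? From B3LYP-D3(BJ)/def2-SVP to B3LYP/6-31G(d)//B3LYP-D3(BJ)/def2-SVP the barrier, counted from the reactant at its lowest located minimum, rises by 2.0 kcal/mol; both barriers are in electronic energy in the gas phase. For the second of them, from B3LYP-D3(BJ)/def2-SVP to M06-2X/6-31G(d)//B3LYP-D3(BJ)/def2-SVP the barrier, counted from the reactant at its lowest located minimum, rises by 1.8 kcal/mol; both barriers are in electronic energy in the gas phase.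

With the shifts settled, what are the barriers themselves? The hydrogen shift has a barrier that comes to 25.6 kcal/mol above the reactant at its lowest located minimum, in electronic energy at B3LYP-D3(BJ)/def2-SVP in the gas phase. Next in the row stands a barrier that comes to 26.5 kcal/mol above the reactant at its lowest located minimum, in electronic energy at B3LYP-D3(BJ)/def2-TZVP//B3LYP-D3(BJ)/def2-SVP in the gas phase. The calculation also gives a barrier that comes to 27.6 kcal/mol above the reactant at its lowest located minimum, in electronic energy at B3LYP/6-31G(d)//B3LYP-D3(BJ)/def2-SVP in the gas phase. The row closes with a barrier that comes to 27.4 kcal/mol above the reactant at its lowest located minimum, in electronic energy at M06-2X/6-31G(d)//B3LYP-D3(BJ)/def2-SVP in the gas phase.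

And the two ends of the path: how do the azine and the nitrile imine stand to each other at these levels? The same four levels come in the same order. The step has a reaction energy of -17.9 kcal/mol between the reactant and the product, each at its lowest located minimum, in electronic energy at B3LYP-D3(BJ)/def2-SVP in the gas phase. Next stands a reaction energy of -19.0 kcal/mol between the reactant and the product, each at its lowest located minimum, in electronic energy at B3LYP-D3(BJ)/def2-TZVP//B3LYP-D3(BJ)/def2-SVP in the gas phase. The third entry is a reaction energy of -18.1 kcal/mol between the reactant and the product, each at its lowest located minimum, in electronic energy at B3LYP/6-31G(d)//B3LYP-D3(BJ)/def2-SVP in the gas phase. The fourth is a reaction energy of -21.7 kcal/mol between the reactant and the product, each at its lowest located minimum, in electronic energy at M06-2X/6-31G(d)//B3LYP-D3(BJ)/def2-SVP in the gas phase.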